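`O=[S:4]1(=O)[CH2:6][CH:3]=[CH:1][C@@H:2]1C1CC1>>O=[S:4]=O.C1CC1/[CH:2]=[CH:1]\[CH:3]=[CH2:6]`

`O=[S:4]1(=O)[CH2:6][CH:3]=[CH:1][C@@H:2]1c1cccc(F)c1>>O=[S:4]=O.Fc1cccc(/[CH:2]=[CH:1]\[CH:3]=[CH2:6])c1`

Read from left to right, both reactions drawn here are of one class: each is a cheletropic loss of sulfur dioxide from a 3-sulfolene to a diene.

The one change between the two drawings is the group on C2. The cyclopropyl member has a ring of three carbons there, joined to C2 through one of them. The 3-fluorophenyl member has a benzene ring there, joined to C2 through one ring carbon, with fluorine meta to that carbon. Either group sits directly on a reacting atom: C2 is one of the two carbons that lose their bond to sulfur. The fluorine lies further off.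

Each starting material is a five-membered ring of S4, C6, C3, C1 and C2, with two oxygens on S4, a methylene at C6 and a double bond between C3 and C1. C2 is a stereocentre, carrying one hydrogen beside the group. In both members, C6-S4 breaks and C2-S4 breaks. C3-C1 drops to a single bond. C6-C3 rises to a double bond, and C1-C2 rises to a double bond. S4 leaves with its two oxygens as sulfur dioxide. The other product is an open-chain diene with a methylene end at C6 and the cyclopropyl or 3-fluorophenyl group still on C2.

The geometries come from B3LYP-D3(BJ)/def2-SVP for both levels; at 1.0 kcal/mol or less a gap counts as too close to call; both members' barriers are counted from the reactant at its lowest located minimum; electronic energy and the gas phase hold for every barrier here.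

The barriers at B3LYP-D3(BJ)/def2-SVP are 21.5 kcal/mol for the cyclopropyl member and 19.2 kcal/mol for the 3-fluorophenyl member, a gap of 2.3 kcal/mol with the 3-fluorophenyl member as the lower.

The cyclopropyl member comes to a barrier of 26.3 kcal/mol at B3LYP-D3(BJ)/def2-TZVP, the 3-fluorophenyl member to one of 24.4 kcal/mol; between the two lies a gap of 1.9 kcal/mol, the 3-fluorophenyl member being the lower.

The cyclopropyl member's barrier moves by +4.8 kcal/mol from B3LYP-D3(BJ)/def2-SVP to B3LYP-D3(BJ)/def2-TZVP, the 3-fluorophenyl member's by +5.2 kcal/mol; the gap between the two, counted as the 3-fluorophenyl member's barrier less the cyclopropyl member's, changes from -2.3 kcal/mol to -1.9 kcal/mol, by 0.4 kcal/mol.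

Among 397 counted pairs that 293 reactions of the class form, a gap moves by 0.5 kcal/mol in the median where a barrier moves by 5.1 kcal/mol (sizes alone), and by 1.2 kcal/mol or less in eight pairs of ten; where the gap is called at B3LYP-D3(BJ)/def2-SVP, in 225 pairs, the order holds at B3LYP-D3(BJ)/def2-TZVP in 183, turns in none and is too close to call in 42; this pair is one of those counted.

When a further pair of the class is taken up, the estimate of the gap at B3LYP-D3(BJ)/def2-TZVP is the gap at B3LYP-D3(BJ)/def2-SVP, to within 1.2 kcal/mol in eight cases of ten; a single barrier is another matter: its median move, 5.1 kcal/mol, is at least twice the gap's, 0.5 kcal/mol; how true either level is lies outside these numbers.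

Here the gap moves by 0.4 kcal/mol and so lies within the 1.2 kcal/mol that eight of ten keep; the order of the two holds, with the 3-fluorophenyl member the lower at B3LYP-D3(BJ)/def2-SVP as at B3LYP-D3(BJ)/def2-TZVP.

How often such an estimate holds was counted on some computed cases of the class; for further cases it may hold less often.

The barriers are better taken from ωB97M-V/def2-TZVP, which on the same geometries gives 36.0 kcal/mol for the cyclopropyl member and 34.7 kcal/mol for the 3-fluorophenyl member.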